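`[CH2:5]=[N+:4]=[N-:8].COc1ccc(S(=O)(=O)[C:6]#[N:3])cc1`

The ring in which the bonds change has five atoms, C5, N4, N8, N3 and C6, and the step is drawn as `[CH2:5]=[N+:4]=[N-:8].COc1ccc(S(=O)(=O)[C:6]#[N:3])cc1>>COc1ccc(S(=O)(=O)[C:6]2=[N:3][N:8]=[N:4][CH2:5]2)cc1`. The step drawn here, read from left to right, is a 1,3-dipolar cycloaddition of a diazo compound to a nitrile. Partner A is `[CH2:5]=[N+:4]=[N-:8]`, which bears N4, C5 and N8, and partner B is `COc1ccc(S(=O)(=O)[C:6]#[N:3])cc1`, which bears N3 and C6.

Which atoms have to meet? C5, the methylene end of partner A, meets C6, the carbon of the cyano group, and N8, the other end of partner A, meets N3. Two bonds form in this way, C5-C6 and N8-N3, and no bond breaks as drawn.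

What else changes in the drawing? C5-N4 drops to a single bond, and C6-N3 goes from a triple to a double bond.

Which groups stand beside the reacting atoms? C6 carries the sulfonyl group, whose sulfur also bears a ring with a methoxy group opposite it. C5 carries two hydrogens.

How long are the forming bonds at the saddle point? The optimised structure has lengths of 1.98 Å for C5-C6 and 2.58 Å for N8-N3 at the transition state. The product end has a C5-C6 distance of 1.49 Å at the product end of the path and an N8-N3 distance of 1.48 Å. The motion across the saddle point appears as a single imaginary frequency of 414i cm-1, and C5-C6 makes up 91% of the stretching of the two forming bonds in the imaginary mode.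

Now the bond orders: charges are IAO charges and bond orders are Wiberg bond orders in the IAO basis, at B3LYP-D3(BJ)/def2-SVP. Which of the two new bonds has come further? The saddle point has a bond order of 0.43 for C5-C6 at the transition state and a bond order of 0.18 for N8-N3. C5-C6 stands at 41% of its change in bond order, and N8-N3 stands at 17% of its change in bond order. Along the path N8-N3 lags behind C5-C6.

Where between the two ends does this structure lie? The two forming bonds have made 29% of their change in bond order on average at the transition state, and this is an early transition state. How many stages does the path have? Along the path the bonds change in one stage.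

Which partner gives electrons on the way to the saddle point? Partner A has given up 0.29 e of charge at the transition state, and partner B has taken up 0.29 e of charge at the transition state. The nitrogen of the cyano group appears as N3 with a charge of -0.17 e at the reactant end of the path, then as N3 with a charge of -0.30 e at the transition state. The frontier orbitals speak to the same direction of flow: the gap from the HOMO of partner A to the LUMO of partner B at B3LYP-D3(BJ)/def2-SVP, 4.2 eV, is smaller than the gap from the HOMO of partner B to the LUMO of partner A at B3LYP-D3(BJ)/def2-SVP, 5.9 eV.

What does the step cost, and where does it end? What follows is free energy (low modes after Grimme, 1 atm) at ωB97M-V/def2-TZVP on geometries from B3LYP-D3(BJ)/def2-SVP in the gas phase wherever nothing else is named, with each barrier counted from the complex of the two partners. Bending each partner into shape comes next: the electronic distortion energy of partner A at B3LYP-D3(BJ)/def2-SVP in the gas phase, 13.5 kcal/mol, is larger than that of partner B, 8.9 kcal/mol. Set against that stands an electronic interaction energy of -20.8 kcal/mol between the two distorted partners at the transition state at B3LYP-D3(BJ)/def2-SVP in the gas phase.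

How high is the barrier? The calculation gives a barrier in free energy (low modes after Grimme, 1 atm) above the complex of the two partners at ωB97M-V/def2-TZVP//B3LYP-D3(BJ)/def2-SVP in the gas phase that comes to 12.7 kcal/mol. At the far side of the saddle point, with the ring closed, the step ends with a reaction energy in free energy (low modes after Grimme, 1 atm) between the minima at the two ends of the path at ωB97M-V/def2-TZVP//B3LYP-D3(BJ)/def2-SVP in the gas phase that comes to -15.1 kcal/mol.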